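`C[C+]([CH:9]=[CH2:3])[C:6](Cl)=[CH2:7]`

Draw the cation out and look at what hangs on each carbon. The positive charge is drawn on a central carbon that carries a methyl group and two unsaturated arms. One arm is a plain vinyl group: C9, with a single hydrogen, is double-bonded to the methylene end C3. The other arm has C6 double-bonded to the methylene end C7, and C6 carries the chlorine. So the two reacting atoms, C3 and C7, are both methylene ends with no substituent of their own. The chlorine stands on the neighbour of C7, and the neighbour of C3 has only its hydrogen.

The reaction as drawn is `C[C+]([CH:9]=[CH2:3])[C:6](Cl)=[CH2:7]>>CC1=[C:6](Cl)[CH2:7][CH2:3][CH+:9]1`.

The step drawn here, read from left to right, is a 4 pi electrocyclic ring closure of a pentadienyl cation.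

Read the two sides against each other. C3-C7 is the new bond. C3-C9 drops to a single bond, and C6-C7 drops to a single bond. C3 and C7 each keep their two hydrogens, and C9 keeps its one. The product is a five-membered ring. In that ring the one remaining double bond joins C6 to the carbon with the methyl group, the chlorine is still on C6, and the positive charge is drawn on C9. The methyl group stays where it was. The carbon skeleton goes from two double bonds on the left to one on the right.

Now for the numbers. The level is B3LYP-D3(BJ)/def2-SVP in the gas phase and the energies are given in electronic energy, unless something else is named; a barrier is counted from the minimum at the reactant end of the path. Bond orders are Wiberg bond orders in the IAO basis. The path runs in one stage.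

The atoms to watch along the way are C3 and C7, the two methylene ends. At 1% of the stretch of the path in which the bonds change the electronic energy at B3LYP-D3(BJ)/def2-SVP in the gas phase is 1.9 kcal/mol above the minimum at the reactant end of the path, with C3-C7 at 2.74 Å (bond order 0.13).

Where does the transition state lie on the way to the C3-C7 bond? The transition state lies at 36% of the stretch of the path in which the bonds change.

How high is the barrier to forming C3-C7? The calculation gives a barrier in electronic energy above the minimum at the reactant end of the path at B3LYP-D3(BJ)/def2-SVP in the gas phase that comes to 5.2 kcal/mol. Beside it stands a barrier in electronic energy above the minimum at the reactant end of the path at ωB97M-V/def2-TZVP//B3LYP-D3(BJ)/def2-SVP in the gas phase that comes to 4.9 kcal/mol.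

How far has the bond change around C3, C6, C7 and C9 come at that transition state? Judged by how far the bond change has come at the transition state, 26% (under 40% early, over 60% late), the transition state is early; the per cent of the stretch says where it lies on the way, which is another measure.

Back to C3-C7, the new bond. At 95% of the stretch of the path in which the bonds change the electronic energy at B3LYP-D3(BJ)/def2-SVP in the gas phase is 21.4 kcal/mol below the minimum at the reactant end of the path, with C3-C7 at 1.62 Å (bond order 0.93).

The point at 95% of that stretch is not the path's end: its energy stands 9.0 kcal/mol above the minimum at the product end of the path. The calculation finds a reaction energy of -30.4 kcal/mol in electronic energy between the minima at the two ends of the path at B3LYP-D3(BJ)/def2-SVP in the gas phase.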